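What does this step do to its bonds, and how high is its barrier: `[H]/N=[C:4](/N)[CH2:6][CH:7]=[C:8]=O>>[H]/N=[C:4](/N)[CH:7]1[C:8](=O)[CH2:6]1`?

The bonds C6-C8 and C4-C7 have to form, and the bond C6-C4 has to break. Its class: steps of two public data sets, computed anew, in which bonds between the same elements form, break and change their order in the same pattern.

Let us read the reactant along its chain, starting at C4. This carbon is the centre of an amidine: it bears a doubly bonded nitrogen that carries one hydrogen, a singly bonded amino nitrogen, and the methylene carbon C6. C6 carries two hydrogens and links C4 to C7. C7 carries one hydrogen and is doubly bonded to C8, and C8 is doubly bonded to oxygen, so the chain ends in a ketene. The reactant has no ring, and no formal charge is drawn on any atom.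

The two nitrogens stay on C4 through the step, and the oxygen stays on C8. What changes at C4 is its carbon partner: C6-C4 breaks and C4-C7 forms, so the amidine group ends up on C7. At the other end of the reacting unit, C6 keeps its link to C7 and gains a link to C8, as C6-C8 forms. C7-C8 drops to a single bond. At the saddle point the reacting atoms form a ring of four atoms.

The product is a cyclopropanone: its new three-membered ring holds C6, C7 and C8, with C8 as the carbonyl carbon, C6 as a methylene, and C7 bearing one hydrogen and the amidine group.

Gas phase, electronic energies, barriers from the minimum at the reactant end of the path; the geometries come from B3LYP-D3(BJ)/def2-SVP. From B3LYP/def2-SVP to B3LYP-D3(BJ)/def2-SVP this step's barrier goes from 94.7 kcal/mol to 94.2 kcal/mol: by -0.5 kcal/mol. Eight of ten of the 256 steps of its class computed alike show a move between -1.8 kcal/mol and +0.2 kcal/mol, with a median of -0.5 kcal/mol: this step lies inside that span. Between B3LYP/def2-SVP and B3LYP-D3(BJ)/def2-SVP the class's median move is small, -0.5 kcal/mol: on a next step of this class computed alike it is the allowance that counts: 1.3 kcal/mol around the barrier at B3LYP/def2-SVP with the median added, as in eight of ten or more of these steps. For this step the sum is 94.2 kcal/mol and the barrier at B3LYP-D3(BJ)/def2-SVP 94.2 kcal/mol: 0.0 kcal/mol apart, within the allowance; taken as it is, the barrier at B3LYP/def2-SVP misses that at B3LYP-D3(BJ)/def2-SVP by 0.5 kcal/mol; this step is itself among the 256 steps counted.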